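We have one diene, `CCC[C:1]([CH:8]=[CH2:3])=[CH2:7]`, and one dienophile, `CO/[CH:5]=[CH:9]/C#N`, on the board, and four paths lead out of this pair. Let us read the structures carefully. The diene has two methylene ends: C7 hangs on C1, the carbon that carries the propyl chain, and C3 hangs on C8. In the dienophile, C5 carries the methoxy group and C9 the cyano group.

Drawn for the exo para path, the reaction is `CCC[C:1]([CH:8]=[CH2:3])=[CH2:7].CO/[CH:5]=[CH:9]/C#N>>CCC[C:1]1=[CH:8][CH2:3][C@H:9](C#N)[C@@H:5](OC)[CH2:7]1`. Two bonds form on every path, and the reacting atoms make a ring of six. The para paths, exo and endo, close C3-C9 and C7-C5 and end in `CCC[C:1]1=[CH:8][CH2:3][C@H:9](C#N)[C@@H:5](OC)[CH2:7]1` and `CCC[C:1]1=[CH:8][CH2:3][C@@H:9](C#N)[C@H:5](OC)[CH2:7]1`. The meta paths, exo and endo, close C3-C5 and C7-C9 and end in `CCC[C:1]1=[CH:8][CH2:3][C@@H:5](OC)[C@H:9](C#N)[CH2:7]1` and `CCC[C:1]1=[CH:8][CH2:3][C@H:5](OC)[C@@H:9](C#N)[CH2:7]1`. Each para or meta pair shares its two new bonds, and the names exo and endo tell its members apart. The two products drawn for each pair are mirror images, but the hand shown is arbitrary, since each path gives both enantiomers. On all four paths, C8-C1 rises to a double bond, and C3-C8, C1-C7 and the bond between C5 and C9 each drop to a single bond.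

That leaves us several open questions. How far have the forming bonds come at each transition state? How high is each barrier? Does the fork between para and meta separate the barriers, or the fork between exo and endo? What do the reacting carbons carry in charge?

Before we follow the paths, a word on our terms: by bond order is meant the Wiberg bond order in the IAO basis, by charge the IAO charge, at B3LYP-D3(BJ)/def2-SVP. We begin with the exo para path, where the two forming bonds have made 40% of their change in bond order on average at the transition state of the exo para path, and the structure shows a synchronicity of 0.85 at the transition state of the exo para path. We turn to the exo meta path, where the two forming bonds have made 39% of their change in bond order on average at the transition state of the exo meta path, and here we find a synchronicity of 0.89 at the transition state of the exo meta path. On the endo side, we take the para path, where the two forming bonds have made 39% of their change in bond order on average at the transition state of the endo para path, and the structure has a synchronicity of 0.91 at the transition state of the endo para path. Our last path is the endo meta path, where the two forming bonds have made 39% of their change in bond order on average at the transition state of the endo meta path, and the structure shows a synchronicity of 0.93 at the transition state of the endo meta path.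

Now we come to the heights of the four saddle points. Unless something else is named, an energy here is an electronic energy at ωB97M-V/def2-TZVP on geometries from B3LYP-D3(BJ)/def2-SVP in the gas phase and a barrier is counted from the separated molecules. The calculation gives the exo para path a 25.2 kcal/mol barrier in electronic energy above the separated molecules at ωB97M-V/def2-TZVP//B3LYP-D3(BJ)/def2-SVP in the gas phase on the exo para path. The exo meta path has a 25.8 kcal/mol barrier in electronic energy above the separated molecules at ωB97M-V/def2-TZVP//B3LYP-D3(BJ)/def2-SVP in the gas phase on the exo meta path. The endo para path comes to a 26.4 kcal/mol barrier in electronic energy above the separated molecules at ωB97M-V/def2-TZVP//B3LYP-D3(BJ)/def2-SVP in the gas phase on the endo para path. The endo meta path shows a 26.6 kcal/mol barrier in electronic energy above the separated molecules at ωB97M-V/def2-TZVP//B3LYP-D3(BJ)/def2-SVP in the gas phase on the endo meta path.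

Let us put the two exo paths side by side: the barrier in electronic energy above the separated molecules at ωB97M-V/def2-TZVP//B3LYP-D3(BJ)/def2-SVP in the gas phase of the exo meta path and that of the exo para path lie 0.6 kcal/mol apart, which counts as about the same. On this pair, the exo para path and the exo meta path lie too close to name a winner. Now we cross the exo and endo fork on the para side, where from the endo para path to the exo para path the barrier in electronic energy above the separated molecules at ωB97M-V/def2-TZVP//B3LYP-D3(BJ)/def2-SVP in the gas phase goes down by 1.2 kcal/mol, from 26.4 kcal/mol to 25.2 kcal/mol. For the two endo paths, the barrier in electronic energy above the separated molecules at ωB97M-V/def2-TZVP//B3LYP-D3(BJ)/def2-SVP in the gas phase on the endo para path, 26.4 kcal/mol, and that on the endo meta path, 26.6 kcal/mol, are about the same.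

What separates the four transition states? Let us look at C3, the methylene end that meets a different dienophile carbon in the para and meta pairs. In rising order of the charge on C3 at the transition state: the endo meta path, -0.27 e, and the exo meta path, -0.27 e, about the same; the exo para path, -0.24 e, and the endo para path, -0.23 e, about the same. And how far along the path does each saddle point stand? For the exo pair, the transition state of the exo para path is central, while the transition state of the exo meta path is early. For the endo pair, the transition state of the endo para path is early, and the transition state of the endo meta path is early.

Finally, where do the four products lie? In rising order of the reaction energy in electronic energy between the separate, relaxed molecules of the two sides at ωB97M-V/def2-TZVP//B3LYP-D3(BJ)/def2-SVP in the gas phase: the endo para path, -42.5 kcal/mol, and the exo para path, -42.5 kcal/mol, and the endo meta path, -42.1 kcal/mol, and the exo meta path, -42.1 kcal/mol, about the same.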